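I begin with what the forecaster had. It saw the drawn structures, the list of bonds that change, the method and the medium. It saw no number. I hold myself to the same view for now.

The reaction is `O=[C:8]([N:6]1[CH2:9][CH2:3]1)[CH3:7]>>O=[C:8]=[N:6][CH3:7].[CH2:9]=[CH2:3]`. I read the reactant `O=[C:8]([N:6]1[CH2:9][CH2:3]1)[CH3:7]`. N6 sits in a three-membered ring with C9 and C3. N6 also carries the carbonyl carbon C8. C8 carries the methyl carbon C7. On the product side I find `[CH3:7][N:6]=[C:8]=O` and `[CH2:9]=[CH2:3]`. So N6-C9 breaks. N6-C3 breaks. C7-C8 breaks. C7-N6 forms. That makes four bonds that form or break. I commit to that count.

Now the forecaster's reasoning. The forecaster pictured the methyl shift as a migration toward nitrogen that goes with the loss of a leaving group. In the forecaster's view the leaving group was the two-carbon fragment. The forecaster argued that four bonds changing in one step would speak against an easy climb. It reasoned that the methyl group would be a reluctant migrant, having no lone pair or pi system to support a bridging arrangement. The forecaster thought that opening the small ring and making a stable cumulene would give some of the cost back. It still expected the barrier to be high. For the geometry, it expected the ring bond from N6 to C3 to be strongly stretched. It expected the methyl carbon to hang roughly between C8 and N6. The forecaster concluded that the saddle point should be central.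

Next I set the pictures side by side. The ring bonds come with N6-C9 at 1.46 Å in the reactant as the data set optimised it and N6-C3 at 1.45 Å. The methyl is held with C7-C8 at 1.52 Å. The calculation gives for the saddle point 2.07 Å for C7-N6 and 1.71 Å for C7-C8 and 2.34 Å for N6-C9 and 2.34 Å for N6-C3 at the transition state. The new bond is found with C7-N6 at 1.45 Å in the products as the data set optimised them together. The saddle point carries a single imaginary frequency of 467i cm-1.

How far has each bond come? A word on terms: by bond order is meant the Wiberg bond order in the IAO basis, by charge the IAO charge, at B3LYP-D3(BJ)/def2-SVP on the data set's geometries. For the ring bonds, N6-C9 has made 81% of its change in bond order at the transition state, and N6-C3 has made 81% of its change in bond order. For the methyl carbon, C7-N6 has made 29% of its change in bond order, and C7-C8 has made 38% of its change in bond order. Over all four, on average the four forming and breaking bonds stand at 57% of their change in bond order. The calculation also gives a synchronicity of 0.72 at the transition state.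

Now I need energies. The convention: what follows is enthalpy at B97-D3/def2-mSVP in the gas phase wherever nothing else is named, with each barrier counted from the reactant as the data set optimised it. The energies at B97-D3/def2-mSVP are those of the data set of Grambow, Pattanaik and Green; the set checked that the motion of the imaginary mode fits the bonds that change and reports no path followed down from the saddle point; bond orders, charges and any energy named at B3LYP-D3(BJ)/def2-SVP are ours, on the data set's geometries. The calculation gives a 52.6 kcal/mol barrier in enthalpy at B97-D3/def2-mSVP in the gas phase (above the reactant as the data set optimised it). Between the two sides it gives a reaction energy of -3.4 kcal/mol in enthalpy at B97-D3/def2-mSVP in the gas phase (between the two sides as the data set optimised them). For the way back it gives a reverse barrier of 56.0 kcal/mol in enthalpy at B97-D3/def2-mSVP in the gas phase (above the products as the data set optimised them together, as one complex).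

I take the guesses one at a time. On the height of the climb: the blind forecast of 68.0 kcal/mol for the barrier in enthalpy at B97-D3/def2-mSVP in the gas phase (above the reactant as the data set optimised it) came out 15.4 kcal/mol too high. On the methyl carbon and nitrogen: the blind forecast of 2.00 Å for C7-N6 at the transition state came out 0.07 Å too short, which counts as a hit. On the ring bond: the forecast of 2.05 Å for N6-C3 came out 0.29 Å too short. On the position of the saddle point: the blind forecast that the transition state would be central holds: the transition state is central.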